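`[CH:3]#[N+:5][CH2-:8].C[C:7]([N+](=O)[O-])=[CH2:2]>>C[C@:7]1([N+](=O)[O-])[CH:3]=[N:5][CH2:8][CH2:2]1`

`C[C:3]#[N+:5][CH2-:8].C[C:7]([N+](=O)[O-])=[CH2:2]>>C[C:3]1=[N:5][CH2:8][CH2:2][C@@:7]1(C)[N+](=O)[O-]`

One class holds both reactions shown: taken from left to right as drawn, either one is a 1,3-dipolar cycloaddition of a nitrile ylide to an alkene.

A single group separates the two structures: C3 bears a hydrogen atom in the hydrogen member and a methyl group in the methyl member. The left-hand side of each reaction holds two separate molecules. One is the nitrile ylide, a chain of C3, N5 and C8, with a triple bond joining C3 to a positively charged N5 and a negatively charged methylene end at C8. The other is an alkene, whose C7 bears a nitro group and a methyl group and whose C2 is a methylene end. The right-hand side of each reaction holds one molecule, built on a five-membered ring with one nitrogen atom. In both reactions, C3-C7 and C8-C2 are new bonds, and C7-C2, a double bond on the left-hand side, drops to a single bond. The carbon-nitrogen triple bond is gone, and a carbon-nitrogen double bond stands in the ring. The changed group sits on an atom whose bonds change, on each side: on the triply bonded C3 of the nitrile ylide, and on the doubly bonded ring atom C3, next to C7.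

For both members the reaction energy is taken between the separate, relaxed molecules of the two sides, right-hand side less left-hand side; structures are not part of the comparison: reactants and products are those optimised at B3LYP-D3(BJ)/def2-SVP for both levels; a difference of 1.0 kcal/mol or less is too close to call; above that, the lower reaction energy is the more negative or less positive one; gas phase and electronic energy are common to the four reaction energies.

For the reaction energy at M06-2X/def2-TZVP the calculation returns -72.4 kcal/mol for the hydrogen member and -75.0 kcal/mol for the methyl member; the difference comes to 2.6 kcal/mol, and the lower value belongs to the methyl member.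

At ωB97M-V/def2-TZVP the hydrogen member shows a reaction energy of -75.9 kcal/mol, the methyl member one of -78.7 kcal/mol; the two differ by 2.8 kcal/mol, with the methyl member the lower.

Run the methyl member's reaction forwards and the hydrogen member's backwards, on paper: the energy of that exchange is the methyl member's reaction energy less the hydrogen member's.

From M06-2X/def2-TZVP to ωB97M-V/def2-TZVP, -3.5 kcal/mol is the shift of the hydrogen member's reaction energy and -3.7 kcal/mol that of the methyl member's; the difference was -2.6 kcal/mol and becomes -2.8 kcal/mol: a change of 0.2 kcal/mol.

For 149 pairs from 176 reactions of the class, the median sizes are 3.7 kcal/mol for the shift of a reaction energy and 0.2 kcal/mol for the change of a difference; in eight pairs out of ten the change stays at 0.4 kcal/mol or less; ranking is possible at M06-2X/def2-TZVP for 107 pairs: at ωB97M-V/def2-TZVP the ranking comes out the same in 103, opposite in none, too close to call in 4; this pair was itself counted.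

If a further pair from the class is to be judged, estimate the difference at ωB97M-V/def2-TZVP by the one at M06-2X/def2-TZVP; eight times out of ten the two lie within 0.4 kcal/mol; in 103 of the 107 ranked pairs the lower member stays the same; for a single reaction energy the median shift is 3.7 kcal/mol, two times the difference's 0.2 kcal/mol or more; the 0.4 kcal/mol reflects how the differences scatter, not how accurate either level is.

The rule, applied to this pair, misses by 0.2 kcal/mol, within the 0.4 kcal/mol allowed; and the methyl member keeps the lower reaction energy from M06-2X/def2-TZVP to ωB97M-V/def2-TZVP.

How often such an estimate holds was counted on some computed cases of the class; for further cases it may hold less often.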